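What could the forecaster see, and what not? It saw the structures, the bonds that change, the level and the medium, and it saw no number of the calculation. Any reader can start from the same drawing: `N#CC[SiH2:9][CH2:4][C:6]#[N:2]>>N#CC[SiH2:9][N:2]=[C:6]=[CH2:4]`. The step drawn here, read from left to right, is a 1,3 shift of silicon from carbon to nitrogen in alpha-silyl nitriles.

Read from the left, Si9 is bonded to two hydrogens, to a cyanomethyl group drawn alike on both sides, and to C4. C4 is joined to C6, and C6 is triple-bonded to N2. Read from the right, Si9 is bonded to N2, N2 is double-bonded to C6, and C6 is double-bonded to C4. Two bonds at silicon are marked for change: Si9-N2 forms and Si9-C4 breaks. C4-C6 rises to a double bond, and C6-N2, drawn triple on the left, is drawn double on the right.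

What does a drawing leave open? It leaves open how far apart the atoms stand at the top of the path, how much of each bond is present there, and how high that top lies. Each of these has to be asked separately.

The forecaster pictured silicon bridging C4 and N2 in the transition state, bonded to both at once. The forecaster reasoned that the barrier would be set by the loss of the strong silicon-carbon bond before the silicon-nitrogen bond could be complete. The forecaster argued that the product should lie above the reactant. The forecaster concluded that the transition state should therefore be late. The forecaster expected the silicon-carbon bond to be stretched well beyond its normal length, and expected the silicon-nitrogen bond to be fairly advanced already. The forecaster guessed a distance for each of these two bonds and a height for the barrier.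

What is the shape of the path? The path has a single stage.

Now the bond that must go. The optimised structures show an Si9-C4 distance of 1.91 Å at the reactant end of the path and an Si9-C4 distance of 2.44 Å at the transition state. The forecast of 2.30 Å for Si9-C4 came out 0.14 Å too short, which counts as a hit.

And the bond that must form? The calculation has an Si9-N2 distance of 1.75 Å at the product end of the path and an Si9-N2 distance of 2.15 Å at the transition state. The forecast of 2.10 Å for Si9-N2 came out 0.05 Å too short, which counts as a hit.

How much bond stands at those distances? A length alone leaves that question open. Bond orders are Wiberg bond orders in the IAO basis and charges are IAO charges, at B3LYP-D3(BJ)/def2-SVP. The computed structure has a bond order of 0.25 for Si9-C4 at the transition state, beside a bond order of 0.28 for Si9-N2. Along the chain of atoms between them there are a bond order of 1.34 for C4-C6 and a bond order of 2.30 for C6-N2.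

How far has each of the two bonds at silicon come on its way? Si9-C4 has covered 73% of the way to its product bond order, and Si9-N2 has covered 31% of the way to its product bond order. The two forming and breaking bonds have made 52% of their change in bond order on average. The blind forecast that the transition state would be late does not hold: the transition state is central.

Where does the charge stand on the three atoms involved? Silicon comes first, with the calculation assigning Si9 with a charge of 0.84 e at the reactant end of the path and Si9 with a charge of 1.00 e at the transition state. The nitrogen has the values of N2 with a charge of -0.23 e at the reactant end of the path and N2 with a charge of -0.35 e at the transition state. The carbon that silicon leaves appears as C4 with a charge of -0.55 e at the reactant end of the path and C4 with a charge of -0.53 e at the transition state.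

One question remains, and it concerns energy. Here the level is M06-2X/def2-TZVP//B3LYP-D3(BJ)/def2-SVP in the gas phase, energies are told in electronic energy and a barrier is measured from the minimum at the reactant end of the path, save where something else is named. How do the two ends of the path compare? Between them the calculation places a reaction energy of 6.3 kcal/mol at M06-2X/def2-TZVP//B3LYP-D3(BJ)/def2-SVP in the gas phase, in electronic energy, between the minima at the two ends of the path. And how high is the top? The path passes over a 49.0 kcal/mol barrier at M06-2X/def2-TZVP//B3LYP-D3(BJ)/def2-SVP in the gas phase, in electronic energy, above the minimum at the reactant end of the path. The blind forecast of 38.0 kcal/mol for the barrier in electronic energy above the minimum at the reactant end of the path at M06-2X/def2-TZVP//B3LYP-D3(BJ)/def2-SVP in the gas phase came out 11.0 kcal/mol too low.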